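`C/[N+:2]([CH2-:4])=[CH:8]\C.COC(=O)C[C:7]#[C:5]C`

What does swapping the group on C7 do to this ring closure?

Start with what both reactions share. The same partner, `C/[N+:2]([CH2-:4])=[CH:8]\C`, comes in each time, with C4 and C8 as its two carbon ends on either side of N2; N2 carries a methyl group and C8 carries another. The other partner always has a triple bond C7-C5 with a methyl group on C5. In both reactions two bonds form in the same step, C4-C5 and C8-C7, and the drawn product has a five-membered ring of N2, C4, C5, C7 and C8.

With the (methoxycarbonyl)methyl group on C7 the reaction is drawn as `C/[N+:2]([CH2-:4])=[CH:8]\C.COC(=O)C[C:7]#[C:5]C>>COC(=O)C[C:7]1=[C:5](C)[CH2:4][N:2](C)[C@H:8]1C`, and with the propyl group as `C/[N+:2]([CH2-:4])=[CH:8]\C.CCC[C:7]#[C:5]C>>CCC[C:7]1=[C:5](C)[CH2:4][N:2](C)[C@H:8]1C`. That one group is the whole change. It stands directly on C7, and C7 is itself one end of the new bond C8-C7.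

Two questions are open now. How high is the barrier in each member? And what do the new bonds and the charges look like at each transition state?

One convention comes before any energy: unless something else is named, an energy here is an electronic energy at ωB97M-V/def2-TZVP on geometries from B3LYP-D3(BJ)/def2-SVP in the gas phase and a barrier is counted from the separated molecules. Set the two members side by side, and going from the (methoxycarbonyl)methyl member to the propyl member raises the barrier in electronic energy above the separated molecules at ωB97M-V/def2-TZVP//B3LYP-D3(BJ)/def2-SVP in the gas phase by 3.6 kcal/mol, from -2.3 kcal/mol to 1.3 kcal/mol.

Now the transition states, with two terms defined: the charges are IAO charges and the bond orders are of Wiberg's kind, in the IAO basis, at B3LYP-D3(BJ)/def2-SVP. The group sits on C7. The bond to ask about is therefore C8-C7: how far has it come, beside C4-C5? C4-C5 and C8-C7 are about equally far along at the transition state of the (methoxycarbonyl)methyl member. Turning to the other group, at the transition state of the propyl member, C4-C5 and C8-C7 are about equally far along. And where on the path do the two saddle points stand? The transition state is early in both members. Beyond those bonds, the two members are about the same in the mean share of their change in bond order that the two forming bonds have made, the charge on C8, the charge on C4, the charge on C7 and the synchronicity, all at the transition state.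

One reacting atom remains, C5, at the far end of the triple bond from the varied group. The calculation has a charge of -0.06 e on C5 at the transition state of the (methoxycarbonyl)methyl member, beside a charge of -0.08 e on C5 at the transition state of the propyl member.

Where does each reaction end? The reaction energy in electronic energy between the separate, relaxed molecules of the two sides at ωB97M-V/def2-TZVP//B3LYP-D3(BJ)/def2-SVP in the gas phase for the (methoxycarbonyl)methyl member, -91.7 kcal/mol, is lower than that for the propyl member, -89.7 kcal/mol.

And the same pair of barriers at the geometry's own level? The barrier in electronic energy above the separated molecules at B3LYP-D3(BJ)/def2-SVP in the gas phase for the propyl member, -0.8 kcal/mol, is higher than that for the (methoxycarbonyl)methyl member, -5.5 kcal/mol.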